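Student: How high is the barrier of this cycloaddition, and how does the number depend on the level at which it is evaluated?

Tutor: Let us begin with the structures as drawn. The diene is `Cl[C:6]1=[CH:9]C[CH:2]=[CH:1]1`, a five-membered carbon ring with a chlorine atom on C6. Its reacting ends are C9 and C2, and a methylene group links these two atoms. The other molecule is `O=C[C:8](Br)=[CH2:5]`. Here C8 bears both a bromine atom and the aldehyde group, and C5 is a plain methylene end. The product is `O=C[C@@:8]1(Br)[C@@H:9]2C[C@@H:2]([CH:1]=[C:6]2Cl)[CH2:5]1`. Two bonds form: C9-C8 is a new bond and C2-C5 is a new bond. Within the diene, C9-C6 drops to a single bond, C1-C2 drops to a single bond, and C6-C1 rises to a double bond. In the alkene, C8-C5 drops to a single bond. At the saddle point the reacting atoms form a ring of six atoms, and its shape is endo, with the alkene partner s-cis.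

Now to your question. What does the climb to this saddle point cost, and what energy separates the two sides? A convention is needed before any energy appears: barriers are counted from the separated molecules; unless something else is named they are given in electronic energy, in the gas phase, at B3LYP-D3(BJ)/def2-SVP. The optimised structures yield a barrier of 5.1 kcal/mol in electronic energy above the separated molecules at B3LYP-D3(BJ)/def2-SVP in the gas phase. For the two sides of the step, the calculation finds a reaction energy in electronic energy between the separate, relaxed molecules of the two sides at B3LYP-D3(BJ)/def2-SVP in the gas phase that comes to -30.4 kcal/mol.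

How does the barrier come out when other levels are applied as single points on these structures? Take the same functional with the other basis set to start: in electronic energy in the gas phase, the change from B3LYP-D3(BJ)/def2-SVP to B3LYP-D3(BJ)/def2-TZVP//B3LYP-D3(BJ)/def2-SVP raises the barrier, counted from the separated molecules, by 4.6 kcal/mol. Then comes another level with that basis set: in electronic energy in the gas phase, the change from B3LYP-D3(BJ)/def2-SVP to M06-2X/def2-TZVP//B3LYP-D3(BJ)/def2-SVP raises the barrier, counted from the separated molecules, by 6.7 kcal/mol. For the third one, in electronic energy in the gas phase, the change from B3LYP-D3(BJ)/def2-SVP to ωB97M-V/def2-TZVP//B3LYP-D3(BJ)/def2-SVP raises the barrier, counted from the separated molecules, by 7.3 kcal/mol. One remaining level uses the basis set of the geometry: in electronic energy in the gas phase, the change from B3LYP-D3(BJ)/def2-SVP to ωB97X-D/def2-SVP//B3LYP-D3(BJ)/def2-SVP raises the barrier, counted from the separated molecules, by 4.5 kcal/mol. Set side by side for your notes, keeping the structures of the saddle point and of the minima on both sides as B3LYP-D3(BJ)/def2-SVP gave them, the barrier in electronic energy above the separated molecules in the gas phase is 5.1 kcal/mol at B3LYP-D3(BJ)/def2-SVP, 9.7 kcal/mol at B3LYP-D3(BJ)/def2-TZVP, 11.8 kcal/mol at M06-2X/def2-TZVP, 12.4 kcal/mol at ωB97M-V/def2-TZVP and 9.7 kcal/mol at ωB97X-D/def2-SVP.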